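Start with what sits on the reacting atoms of `C/[N:9]=[C:6](N)/[C:8](N)=[CH:7]\N`. N9 is an imine nitrogen that carries a methyl group and is double-bonded to C6. C6 bears an amino group and is joined by a single bond to C8, which bears an amino group of its own. C8 is double-bonded to C7, the chain end, which carries one hydrogen and a third amino group. The product `C[N:9]1[C:6](N)=[C:8](N)[C@H:7]1N` is a ring of four atoms made of N9, C6, C8 and C7. C7-N9 forms. C8-C7 drops to a single bond, C6-C8 rises to a double bond, and C6-N9 drops to a single bond. At the transition state the four reacting atoms already make up that ring.

What would one expect from the drawings alone? The forecaster reasoned that only one new bond is made while the double bonds shift around the closing ring, so the change should happen in a single passage over one transition state. It reasoned that a small ring is built at the cost of an open conjugated chain, so the product should lie above the reactant. The forecaster inferred that the transition state would therefore come late, with the chain ends already close. The forecaster thought the amino groups stabilize the open chain by delocalization, which should add to the cost of closing. It also thought that these groups would soften the partial bonds at the transition state, so that the barrier should come out below that of a plain hydrocarbon closure.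

Now the path itself, from the open chain toward the ring. On conventions, energies are given in electronic energy at B3LYP-D3(BJ)/def2-SVP in the gas phase, unless something else is named, and a barrier is counted from the minimum at the reactant end of the path. For the bonding, the charges are IAO charges and the bond orders are of Wiberg's kind, in the IAO basis.

The thing to watch is the gap between the two chain ends. The calculation finds that 26% into the stretch of the path in which the bonds change, the electronic energy at B3LYP-D3(BJ)/def2-SVP in the gas phase stands at 47.4 kcal/mol above the minimum at the reactant end of the path; C7-N9 is 2.33 Å long (bond order 0.22).

Where is the top of the climb? The calculation gives a barrier of 50.6 kcal/mol in electronic energy above the minimum at the reactant end of the path at B3LYP-D3(BJ)/def2-SVP in the gas phase. A second method on the same geometries gives a barrier of 50.5 kcal/mol in electronic energy above the minimum at the reactant end of the path at ωB97M-V/def2-TZVP//B3LYP-D3(BJ)/def2-SVP in the gas phase. On the height: the blind forecast of 38.0 kcal/mol for the barrier in electronic energy above the minimum at the reactant end of the path at B3LYP-D3(BJ)/def2-SVP in the gas phase came out 12.6 kcal/mol too low.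

Where along the bond changes does that top stand? In the calculation, the transition state comes at 45% of the stretch of the path in which the bonds change. On its position: the blind forecast that the transition state would be late does not hold: judged by how far the bond changes have come, the transition state is central.

Beyond the top, look again at the chain ends and at the energy that remains. The calculation finds that 76% into the stretch of the path in which the bonds change, the electronic energy at B3LYP-D3(BJ)/def2-SVP in the gas phase stands at 43.6 kcal/mol above the minimum at the reactant end of the path; C7-N9 is 1.82 Å long (bond order 0.68).

On the course of the path: the blind forecast that the path would run in one stage holds: along the path the bonds change in one stage.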